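Let us put both partners on the board and read what hangs on the reacting atoms. The azide is `N#CC[N:8]=[N+:6]=[N-:1]`. N8 is the nitrogen that carries the methylene group, and that methylene group in turn carries the cyano group. N6 is the central nitrogen with the formal positive charge, and N1 is the terminal nitrogen with the formal negative charge. The alkene is `C1CC([CH:4]=[CH2:9])C1`. C4 is the inner alkene carbon and bears the cyclobutyl ring, a ring of four carbons; C9 is the unsubstituted methylene end.

Now the product, `N#CC[N:8]1[N:6]=[N:1][C@H:4](C2CCC2)[CH2:9]1`. N8-C9 forms and N1-C4 forms, so the substituted nitrogen ends up on the methylene end and the terminal nitrogen on the carbon with the cyclobutyl ring. C9-C4 drops to a single bond. N8-N6 drops to a single bond as well. C4 becomes a stereocentre in the product. The formal charges on N6 and N1 are gone. At the transition state the reacting atoms N8, N6, N1, C4 and C9 make up a ring of five atoms.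

What is open, then? How high is the climb? Where on the path does the transition state lie? Do the bonds change in one go or in separate stages? And how far apart do the atoms of the two new bonds stand at each end of the path?

We need two conventions on the board. For the energies: unless something else is named, an energy here is an electronic energy at B3LYP-D3(BJ)/def2-SVP in the gas phase, and a barrier is counted from the complex of the two partners. For the bonding: bond orders are Wiberg bond orders in the IAO basis.

We start at the reactant end and look at the two contacts between the azide ends and the alkene carbons. There the calculation finds that at 3% of the stretch of the path in which the bonds change the electronic energy at B3LYP-D3(BJ)/def2-SVP in the gas phase is 9.7 kcal/mol above the complex of the two partners, with N8-C9 at 2.54 Å (bond order 0.06), N1-C4 at 2.57 Å (0.06).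

Next we look for the top of the profile. In the computed path, the transition state comes at 41% of the stretch of the path in which the bonds change. As for how to classify that position, judged by how far the bond changes have come, the transition state is early. The climb itself comes out as a barrier of 17.5 kcal/mol in electronic energy above the complex of the two partners at B3LYP-D3(BJ)/def2-SVP in the gas phase. On the same geometry, the second method yields a barrier of 21.8 kcal/mol in electronic energy above the complex of the two partners at ωB97M-V/def2-TZVP//B3LYP-D3(BJ)/def2-SVP in the gas phase.

Then the question of staging. Here along the path the bonds change in one stage. For each new bond we can also ask where its own midpoint lies: N8-C9 reaches half of its change at 54% of the stretch of the path in which the bonds change, and N1-C4 reaches half of its change at 53% of that stretch.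

What remains is the product end, where we look once again at the same two contacts, now as ring bonds of the new heterocycle, and at the energy relative to our zero. In the optimised path, at 98% of the stretch of the path in which the bonds change the electronic energy at B3LYP-D3(BJ)/def2-SVP in the gas phase is 17.0 kcal/mol below the complex of the two partners, with N8-C9 at 1.57 Å (bond order 0.92), N1-C4 at 1.61 Å (0.91).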